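`Fc1ccc([C:6]#[N+:9][O-:3])cc1.C1CC1[C:4]#[CH:5]>>Fc1ccc(-[c:6]2[n:9][o:3][cH:5][c:4]2C2CC2)cc1`

`Fc1ccc([C:6]#[N+:9][O-:3])cc1.C[C:4]#[CH:5]>>C[c:4]1[c:6](-c2ccc(F)cc2)[n:9][o:3][cH:5]1`

Read from left to right, both reactions drawn here are of one class: each is a 1,3-dipolar cycloaddition of a nitrile oxide to an alkyne.

Single change between the two structures: the group on C4. The cyclopropyl member carries a cyclopropyl group there, a ring of three carbons attached through one of them; the methyl member carries a methyl group. Everything else is common to both, and I write it down once. One molecule is a nitrile oxide on a para-fluorophenyl ring: the ring is attached at C6, C6 is triple-bonded to N9, N9 carries the formal plus charge and O3 the formal minus charge. The other molecule is a terminal alkyne, with C4 triple-bonded to C5 and one hydrogen on C5. Two bonds form: C6-C4 and O3-C5. No pair of atoms comes apart in the drawing; C6-N9 and C4-C5, drawn triple on the left, are ring bonds on the right. Note for later: the varied group sits directly on C4, one end of the new bond C6-C4. Each product is an isoxazole, a ring of five atoms running O3, N9, C6, C4, C5 and back to O3. In it, C6 bears the para-fluorophenyl ring, C4 bears the varied group, and C5 keeps its hydrogen.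

Either member's barrier starts from the separated molecules; the energies in both media rest on the geometries optimised in the gas phase; electronic energy and the level B3LYP-D3(BJ)/def2-SVP apply to every barrier here; at 1.0 kcal/mol or less a gap counts as too close to call.

In the gas phase one finds a barrier of 11.8 kcal/mol for the cyclopropyl member and of 13.0 kcal/mol for the methyl member; the gap is 1.2 kcal/mol, and the lower barrier is the cyclopropyl member's.

The cyclopropyl member's barrier stands at 13.8 kcal/mol and the methyl member's at 14.6 kcal/mol in a conductor-like polarizable continuum model of acetonitrile; at 0.8 kcal/mol apart the two are too close to call.

The change from the gas phase to the conductor-like model of acetonitrile moves the cyclopropyl member's barrier by +2.0 kcal/mol and the methyl member's by +1.6 kcal/mol; with its sign, as the methyl member's barrier less the cyclopropyl member's, the gap reads +1.2 kcal/mol and then +0.8 kcal/mol: a move of 0.4 kcal/mol.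

With 182 pairs of 139 reactions of this class counted, a barrier's move has a median size of 2.0 kcal/mol, a gap's move one of 0.3 kcal/mol, and eight of ten gaps move by no more than 0.9 kcal/mol; counted over the 99 pairs whose gap is called in the gas phase: the same order in the conductor-like model of acetonitrile in 86, the other order in none, too close to call in 13; this pair is among those counted.

For a further pair of this class, the gap in the gas phase stands for the gap in the conductor-like model of acetonitrile, give or take 0.9 kcal/mol in eight cases of ten; a barrier by itself moves by 2.0 kcal/mol in the median, at least twice as far as a gap (0.3 kcal/mol); the 0.9 kcal/mol comes from the spread of the gaps' moves and says nothing of the error of the continuum model.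

The gap of this pair moves by 0.4 kcal/mol, which lies within the 0.9 kcal/mol that covers eight cases of ten; and the order that is called in the gas phase cannot be called in the conductor-like model of acetonitrile.

How often such an estimate holds was counted on some computed cases of the class; for further cases it may hold less often.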